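`Fc1c(F)c(F)c([C:1]([CH:8]=[C:5]=[O:9])=[O:6])c(F)c1F.CO[C:2]#[CH:7]>>CO[c:2]1[o:6][c:1](-c2c(F)c(F)c(F)c(F)c2F)[cH:8][c:5](=[O:9])[cH:7]1`

`C1CC([C:1]([CH:8]=[C:5]=[O:9])=[O:6])C1.CO[C:2]#[CH:7]>>CO[c:2]1[o:6][c:1](C2CCC2)[cH:8][c:5](=[O:9])[cH:7]1`

As drawn, from left to right, either reaction is a [4+2] cycloaddition of an alpha-oxoketene with an alkyne to a 4H-pyran-4-one.

Both reactions use the same alkyne, methoxyacetylene: C2 carries the methoxy group, C7 carries a hydrogen, and a triple bond joins the two. Both ketene partners also share the same reacting chain: the ketone carbon C1 with its oxygen O6, then C8, which carries a hydrogen, then the ketene carbon C5 with its oxygen O9. Two bonds form, O6-C2 and C5-C7, and no bond breaks. The ketone oxygen ends up on the alkyne carbon with the methoxy group, and the ketene carbon ends up on the alkyne carbon with the hydrogen. In the same step, C1-C8 rises to a double bond, O6-C1 drops to a single bond, C8-C5 drops to a single bond, and C2-C7 drops to a double bond.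

The one group that is changed sits on C1: a pentafluorophenyl ring in the pentafluorophenyl member, a cyclobutyl ring in the cyclobutyl member. C1 takes neither new bond, but it stands next to O6, one end of the new O6-C2 bond, and its own bonds to O6 and C8 both change order.

The new ring in each product has six atoms, five carbons and one oxygen. O6 is the ring oxygen, bonded to C2 with the methoxy group and to C1 with the changed group, and C5 is the ring ketone carbon, carrying O9.

A gap is called only where it is larger than 1.0 kcal/mol; all barriers here are electronic energies in the gas phase; the two barriers have the same kind of zero: the separated molecules; the geometries come from B3LYP-D3(BJ)/def2-SVP for both levels.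

At M06-2X/def2-TZVP the calculation gives 8.1 kcal/mol for the pentafluorophenyl member and 10.9 kcal/mol for the cyclobutyl member; the gap is 2.8 kcal/mol, and the lower barrier is the pentafluorophenyl member's.

The pentafluorophenyl member comes to a barrier of 7.7 kcal/mol at ωB97M-V/def2-TZVP, the cyclobutyl member to one of 10.0 kcal/mol: the two lie 2.3 kcal/mol apart, and the pentafluorophenyl member has the lower barrier.

The pentafluorophenyl member's barrier moves by -0.4 kcal/mol from M06-2X/def2-TZVP to ωB97M-V/def2-TZVP, the cyclobutyl member's by -0.9 kcal/mol: the gap (the cyclobutyl member's barrier less the pentafluorophenyl member's) goes from +2.8 kcal/mol to +2.3 kcal/mol and so moves by 0.5 kcal/mol.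

Taking the counted pairs of the class together, 333 pairs of 229 reactions, by size, the median move is 0.9 kcal/mol for a barrier and 0.3 kcal/mol for a gap, and eight gaps of ten move by 0.5 kcal/mol or less; of the 231 pairs whose gap is called at M06-2X/def2-TZVP, the order at ωB97M-V/def2-TZVP is the same in 212, the reverse in none and too close to call in 19; this pair is among those counted.

For a further pair of this class, the gap at M06-2X/def2-TZVP stands for the gap at ωB97M-V/def2-TZVP, give or take 0.5 kcal/mol in eight cases of ten; the barriers themselves move at least twice as far: 0.9 kcal/mol in the median against 0.3 kcal/mol; these numbers are on the change of level alone, not on how true either level is.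

Worked on this pair: a move of 0.5 kcal/mol, within the allowance of 0.5 kcal/mol; the pentafluorophenyl member has the lower barrier at M06-2X/def2-TZVP and at ωB97M-V/def2-TZVP alike: the order holds.

How often such an estimate holds was counted on some computed cases of the class; for further cases it may hold less often.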